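`c1coc([N+:9](=[CH2:3])[CH-:1]/[CH:2]=[CH:6]\[CH3:4])c1>>c1coc([N:9]([CH3:3])/[CH:1]=[CH:2]\[CH:6]=[CH2:4])c1`

`c1cncc([N+:9](=[CH2:3])[CH-:1]/[CH:2]=[CH:6]\[CH3:4])c1>>c1cncc([N:9]([CH3:3])/[CH:1]=[CH:2]\[CH:6]=[CH2:4])c1`

The two reactions drawn here belong to one class: read from left to right, each is a [1,6] shift of hydrogen from a methyl group, cis to the dipole on the far carbon of the vinyl group, to the methylene end of a vinyl azomethine ylide, giving an N-methyl-1-aminodiene.

The single change between the two structures is the ring on N9: a 2-furyl group in the 2-furyl member, a 3-pyridyl group in the 3-pyridyl member. The furan ring has five ring atoms, and its oxygen is bonded directly to the carbon that carries the attachment; the pyridine ring has six ring atoms, and its nitrogen stands one carbon away from that attachment carbon. Each reactant is a vinyl azomethine ylide: N9 bears a formal positive charge, with a double bond to the methylene carbon C3 and a single bond to C1, which bears a formal negative charge. C1 is bonded to C2, C2 and C6 share a cis double bond, and C6 carries the methyl carbon C4. In both reactions, H4-C4 breaks and H4-C3 forms. As drawn, C4-C6 rises to a double bond, C2-C1 rises to a double bond, C6-C2 drops to a single bond and N9-C3 drops to a single bond. The varied group sits on N9, next to C3, the atom that gains H4; N9 keeps all three of its neighbours. C4 lies further off along the chain. Each product is a neutral amine, with the ring and the new methyl group C3 on N9, and a diene chain that ends in a methylene group at C4.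

One set of geometries, from B3LYP-D3(BJ)/def2-SVP, serves both kinds of energy, and the harmonic frequencies come from there too; the zero of both barriers is the reactant at its lowest located minimum; at 1.0 kcal/mol or less a gap counts as too close to call; the level and the medium stay the same throughout: B3LYP-D3(BJ)/def2-SVP, in the gas phase; 298.15 K and 1 atm, ideal gas, are the conditions of the free energies. The barriers in electronic energy are 3.4 kcal/mol for the 2-furyl member and 5.2 kcal/mol for the 3-pyridyl member: the two lie 1.8 kcal/mol apart, and the 2-furyl member has the lower barrier. In free energy, the 2-furyl member has a barrier of 3.7 kcal/mol and the 3-pyridyl member one of 5.5 kcal/mol; the 2-furyl member's is the lower by 1.8 kcal/mol. Between electronic energy and free energy the two barriers move by +0.3 kcal/mol (the 2-furyl member) and +0.3 kcal/mol (the 3-pyridyl member); the gap, the 3-pyridyl member's barrier less the 2-furyl member's, stays at +1.8 kcal/mol: unchanged to the tenth. Among 41 counted pairs that 49 reactions of the class form, by size, the median move is 0.5 kcal/mol for a barrier and 0.4 kcal/mol for a gap, and eight gaps of ten move by 1.0 kcal/mol or less; 23 of the pairs have a gap that is called in electronic energy: in free energy the order is kept in 17 of these, turned round in none and too close to call in 6; this pair is one of those counted. Turning to a further pair of the class, the gap in electronic energy stands for the gap in free energy, give or take 1.0 kcal/mol in eight cases of ten; the barriers themselves move somewhat further: 0.5 kcal/mol in the median against 0.4 kcal/mol, less than twice as far; these numbers leave aside how near the harmonic treatment comes to the truth. Here the gap moves by 0.0 kcal/mol, which is within the allowance of 1.0 kcal/mol; the order of the two holds, with the 2-furyl member the lower in electronic energy as in free energy.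

How often such an estimate holds was counted on some computed cases of the class; for further cases it may hold less often.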